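The forecaster saw the structures, the bonds that change, the level and the medium. It saw no number of the calculation. I begin with the same drawing: `CC(=O)/[CH:2]=[CH:4]/[CH:3]=[CH2:7].c1coc([CH:1]=[O:8])n1>>CC(=O)[C@H:2]1[CH:4]=[CH:3][CH2:7][C@@H:1](c2ncco2)[O:8]1`

As drawn, from left to right, this step is a hetero-Diels-Alder reaction of a diene with a heterodienophile.

Partner A is `[CH2:7]=[CH:3]/[CH:4]=[CH:2]/C(C)=O`, which bears C2, C3, C4 and C7, and partner B is `[O:8]=[CH:1]c1ncco1`, which bears C1 and O8.

I read the drawing. Two bonds form: C7-C1 and C2-O8. C1-O8 drops to a single bond. C4-C2 and C7-C3 drop to single bonds, and C3-C4 rises to a double bond. A ring of six atoms closes: C1, O8, C2, C4, C3, C7. The acetyl group stays on C2. The oxazolyl ring stays on C1. That much is certain.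

Now the forecast. The forecaster reasoned that the acetyl group would pull electron density out of the diene. It reasoned that the oxazolyl ring would pull density from the aldehyde. The forecaster concluded that neither partner would be rich in electrons. It judged the pairing mismatched. It expected a high barrier.

Next, the distances. The forecaster expected C7-C1 to be the shorter of the two. It thought the aldehyde carbon the softer end of the pair. It thought the terminal methylene open to attack. It expected C2-O8 to stay longer, since oxygen should be a poor nucleophile toward a carbon next to an acyl group.

Then the look of the transition state. The forecaster argued that the driving force would be too limited for an early transition state. It concluded that the transition state should be central.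

I leave the forecast there and turn to the calculation. Barrier to begin with. Unless something else is named, an energy here is an electronic energy at ωB97M-V/def2-TZVP on geometries from B3LYP-D3(BJ)/def2-SVP in the gas phase and a barrier is counted from the separated molecules. Two values concern me. The calculation gives an 18.6 kcal/mol barrier in electronic energy above the separated molecules at B3LYP-D3(BJ)/def2-SVP in the gas phase. The one I carry forward is a 22.8 kcal/mol barrier in electronic energy above the separated molecules at ωB97M-V/def2-TZVP//B3LYP-D3(BJ)/def2-SVP in the gas phase. The blind forecast of 27.0 kcal/mol for the barrier in electronic energy above the separated molecules at ωB97M-V/def2-TZVP//B3LYP-D3(BJ)/def2-SVP in the gas phase was 4.2 kcal/mol too high.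

What does the climb pay for? I take the cost of reshaping each partner. The electronic distortion energy of partner B at B3LYP-D3(BJ)/def2-SVP in the gas phase, 14.8 kcal/mol, is smaller than that of partner A, 28.5 kcal/mol. Against that stands an electronic interaction energy of -24.6 kcal/mol between the two distorted partners at the transition state at B3LYP-D3(BJ)/def2-SVP in the gas phase. I note it and move on. The step as a whole comes to a reaction energy of -26.9 kcal/mol in electronic energy between the separate, relaxed molecules of the two sides at ωB97M-V/def2-TZVP//B3LYP-D3(BJ)/def2-SVP in the gas phase.

Now the two distances. The optimised structure has C7-C1 at 1.99 Å at the transition state. The forecast of 2.05 Å for C7-C1 was 0.06 Å too long, which counts as a hit. For the second new bond I find C2-O8 at 2.04 Å. The forecast of 2.50 Å for C2-O8 was 0.46 Å too long. The ring then closes with C7-C1 at 1.53 Å at the product end of the path and C2-O8 at 1.42 Å.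

One question remains, and it needs bond orders. The charges are IAO charges and the bond orders are of Wiberg's kind, in the IAO basis, at B3LYP-D3(BJ)/def2-SVP. I start with the new bonds, which show a C7-C1 bond order of 0.50 at the transition state and a C2-O8 bond order of 0.35. Next I check the carbon chain of the diene, where I see a C3-C4 bond order of 1.46, a C7-C3 bond order of 1.36 and a C4-C2 bond order of 1.41. The aldehyde's carbon-oxygen bond shows a C1-O8 bond order of 1.38.

I want the progress as well. C7-C1 has made 50% of its change in bond order. C2-O8 has made 37% of its change in bond order. The two forming bonds have made 44% of their change in bond order on average. The calculation also has a synchronicity of 0.85 at the transition state. Along the path the bonds change in one stage. The blind forecast that the transition state would be central holds: the saddle point is central.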